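Let us start with what the forecaster could see, and what was hidden from it. It saw the drawn structures, the list of bonds that change, and the question. It saw no energy, no length and no bond order. You are in the same position for the next few minutes, so look at the structures with me.

The reactant is `C[c:1]1[c:4](O)[nH][n:8](C)[c:5]1=[O:9]`. It is a ring of five atoms: two carbons bearing oxygen, a carbon with a methyl group between them, and two neighbouring nitrogens. N8 carries a methyl group and is bonded to C5, the carbon of the carbonyl group. C4 carries the hydroxyl group. C1 lies between C4 and C5. The product is `C[C:1]([C@@:4]1(O)N[N:8]1C)=[C:5]=[O:9]`. What has happened? N8-C4 forms and N8-C5 breaks. N8 now shares a ring of three atoms with C4 and the other nitrogen. C5 keeps only C1 and O9 as neighbours and stands in the middle of a ketene unit. No hydrogen moves. The reacting atoms N8, C4, C1 and C5 make a ring of four atoms at the transition state.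

How did the forecaster go from there? The forecaster reasoned that the reactant would give up the delocalization around its ring and a strong bond between nitrogen and the carbonyl carbon. It thought that the product would offer in return only a small ring with two adjacent nitrogens, a cumulated unit and a quaternary carbon. It expected the hydroxyl group on C4 and the methyl group on N8 to help only slightly. The forecaster concluded that the product should lie well above the reactant in energy. It expected the barrier to be that energy difference with an intrinsic increment on top. The forecaster pictured N8 bridging between C4 and C5 on its way across. The forecaster argued that a product so high in energy should pull the transition state toward itself, so that the transition state would be late. It therefore expected the new bond to be fairly short already and the old bond to be substantially stretched.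

Now the calculation, geometry before energy. How long are the two bonds of N8 at the saddle point? The calculation gives lengths of 1.73 Å for N8-C4 and 1.70 Å for N8-C5 at the transition state. For reference, the old bond starts from an N8-C5 distance of 1.41 Å at the reactant end of the path, and the new bond ends at an N8-C4 distance of 1.43 Å at the product end of the path.

How far has each bond changed? A word on the measures: charges are IAO charges and bond orders are Wiberg bond orders in the IAO basis, at B3LYP-D3(BJ)/def2-SVP. By these measures the calculation gives N8-C4 with a bond order of 0.52 at the transition state and N8-C5 with a bond order of 0.60. On the scale from reactant to product, N8-C4 has covered 53% of the way to its product bond order, and N8-C5 has covered 45% of the way to its product bond order. For the pair, the two forming and breaking bonds have made 49% of their change in bond order on average. The calculation also gives a synchronicity of 0.91 at the transition state, and the path runs in one stage.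

And the ketene end? There the calculation gives C5-C1 with a bond order of 1.38 at the transition state and C5-O9 with a bond order of 1.80.

Now you need the energies, and their convention comes with them: what follows is electronic energy at M06-2X/def2-TZVP on geometries from B3LYP-D3(BJ)/def2-SVP in the gas phase wherever nothing else is named, with each barrier counted from the minimum at the reactant end of the path. What separates the two minima? The calculation gives a reaction energy of 53.1 kcal/mol in electronic energy between the minima at the two ends of the path at M06-2X/def2-TZVP//B3LYP-D3(BJ)/def2-SVP in the gas phase. How high is the saddle point? The calculation gives a barrier of 80.7 kcal/mol in electronic energy above the minimum at the reactant end of the path at M06-2X/def2-TZVP//B3LYP-D3(BJ)/def2-SVP in the gas phase.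

That leaves the verdicts, item by item. On the barrier: the blind forecast of 66.0 kcal/mol for the barrier in electronic energy above the minimum at the reactant end of the path at M06-2X/def2-TZVP//B3LYP-D3(BJ)/def2-SVP in the gas phase came out 14.7 kcal/mol too low. On the position of the transition state: the blind forecast that the transition state would be late does not hold: the transition state is central. On the forming bond: the blind forecast of 1.78 Å for N8-C4 at the transition state came out 0.05 Å too long, which counts as a hit. On the breaking bond: the forecast of 2.05 Å for N8-C5 came out 0.35 Å too long.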